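Let's start with what is drawn on the board. In `C[CH:9]=[O:7]`, C9 carries a methyl group and a hydrogen and is double-bonded to O7. In `[CH3:3][NH:8]N`, N8 carries a hydrogen, the methyl carbon C3 and a second nitrogen, which is an amino group. In `[CH3:3][O:7][C@@H:9](C)[NH:8]N`, C3 is bonded to O7, and N8, with its hydrogen and its amino group, is bonded to C9, which keeps its methyl group and its hydrogen.

We can read the changes off these drawings: N8-C9 forms, C3-O7 forms, C3-N8 breaks, and C9-O7 drops to a single bond, all in the same step. At the saddle point the reacting atoms C9, O7, C3 and N8 form a ring of four atoms.

The calculation optimises that saddle point and the minima on both sides at B3LYP-D3(BJ)/def2-SVP, in gas phase, and every other level is a single point on those geometries. What does the dispersion term do to the barrier of this step? What does M06-2X/def2-TZVP do to it? And how high is the barrier at each level?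

What follows is electronic energy at B3LYP-D3(BJ)/def2-SVP in the gas phase wherever nothing else is named, with each barrier counted from the separated molecules. We begin with the dispersion term: at B3LYP-D3(BJ)/def2-SVP, in electronic energy, the D3(BJ) dispersion term lowers the barrier, counted from the separated molecules, by 5.2 kcal/mol. Now we turn to the other level on our board. Set against B3LYP-D3(BJ)/def2-SVP, M06-2X/def2-TZVP//B3LYP-D3(BJ)/def2-SVP raises the barrier, counted from the separated molecules, by 5.7 kcal/mol, both in electronic energy in the gas phase.

Now for the barriers themselves, level by level. On the geometries optimised at B3LYP-D3(BJ)/def2-SVP, the saddle point's and those of the minima on both sides, the barrier in electronic energy above the separated molecules in the gas phase comes to 58.7 kcal/mol at B3LYP-D3(BJ)/def2-SVP, 63.8 kcal/mol at B3LYP/def2-SVP and 64.4 kcal/mol at M06-2X/def2-TZVP.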